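`C1CCC([c:11]2[n:10][n:9][cH:4][n:6][n:1]2)C1.CO[C:3]#[CH:5]>>CO[C:3]1=[CH:5][C@:11]2(C3CCCC3)[N:10]=[N:9][C@H:4]1[N:6]=[N:1]2`

`C1COC([c:11]2[n:10][n:9][cH:4][n:6][n:1]2)O1.CO[C:3]#[CH:5]>>CO[C:3]1=[CH:5][C@@:11]2(C3OCCO3)[N:10]=[N:9][C@@H:4]1[N:6]=[N:1]2`

Each of the two reactions drawn here, read from left to right, is a Diels-Alder reaction of an azine with an alkyne.

One group differs between the two structures, and it stands on C11 of the azine: the cyclopentyl member has a cyclopentyl group there, the 1,3-dioxolan-2-yl member a 1,3-dioxolan-2-yl group. The cyclopentyl group is a saturated ring of five carbons. The 1,3-dioxolan-2-yl group is a five-membered ring of three carbons and two oxygens, with both oxygens on the carbon that carries the ring's outward bond. Everything else is shared. The azine is a tetrazine: N1, N6, N9 and N10 are its nitrogens, C4 and C11 its carbons, and C4 bears a hydrogen. The alkyne has a methoxy group on C3 and a hydrogen on C5.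

Two bonds form: C4-C3 and C11-C5. As drawn, no bond breaks outright. The triple bond C3-C5 becomes a double bond. Each of C4-N6, C4-N9, N1-C11 and N10-C11 drops to a single bond, and each of N6-N1 and N9-N10 rises to a double bond. The changed group therefore sits on an atom that gains a bond. Each product is a bridged bicycle in which C4 and C11 are joined by three two-atom bridges: N9-N10, N6-N1 and C3-C5. C4 keeps its hydrogen, C11 its group and C3 its methoxy group, and all four nitrogens stay in the product.

Each structure is optimised at B3LYP-D3(BJ)/def2-SVP, and the harmonic frequencies are computed on it at the same level; the barriers are given at B3LYP-D3(BJ)/def2-SVP, in the gas phase, all of them; two barriers that lie 1.0 kcal/mol or less apart count as too close to call; the zero of both barriers is the separated molecules; 298.15 K and 1 atm, ideal gas, are the conditions of the free energies; two freely moving molecules have become one body at the saddle point, which trades translation and rotation for vibration, and the free energy counts this trade where the electronic energy does not. In electronic energy, the cyclopentyl member has a barrier of 12.4 kcal/mol and the 1,3-dioxolan-2-yl member one of 9.7 kcal/mol: the two lie 2.7 kcal/mol apart, and the 1,3-dioxolan-2-yl member has the lower barrier. The cyclopentyl member's barrier stands at 26.8 kcal/mol and the 1,3-dioxolan-2-yl member's at 24.3 kcal/mol in free energy; the 1,3-dioxolan-2-yl member's is the lower by 2.5 kcal/mol. With the change of the kind of energy the cyclopentyl member's barrier moves by +14.4 kcal/mol and the 1,3-dioxolan-2-yl member's by +14.6 kcal/mol; the gap, the 1,3-dioxolan-2-yl member's barrier less the cyclopentyl member's, goes from -2.7 kcal/mol to -2.5 kcal/mol: a move of 0.2 kcal/mol. Across 150 counted pairs of 119 reactions in this class, 13.5 kcal/mol is the median size of a barrier's move and 1.1 kcal/mol that of a gap's; eight of ten gaps move by 1.7 kcal/mol or less; of the 74 pairs with a called gap in electronic energy the order is the same in free energy for 43, the other way round for 1 and too close to call for 30; this pair is among those counted. As for a further pair of this class, the gap in free energy is estimated as the gap in electronic energy, plus or minus 1.7 kcal/mol in eight cases of ten; a barrier by itself moves by 13.5 kcal/mol in the median, at least twice as far as a gap (1.1 kcal/mol); these numbers leave aside how near the harmonic treatment comes to the truth. This pair's gap moves by 0.2 kcal/mol, within the allowance of 1.7 kcal/mol; the order of the two holds, with the 1,3-dioxolan-2-yl member the lower in electronic energy as in free energy.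

How often such an estimate holds was counted on some computed cases of the class; for further cases it may hold less often.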